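`O=[c:6]1[o:9][n:4][c:1](-[c:8]2ccc(-c3ccccc3)o2)[o:2]1>>O=[C:6]=[O:9].c1ccc(-c2cc[c:8]([N:4]=[C:1]=[O:2])o2)cc1`

`O=[c:6]1[o:9][n:4][c:1](-[c:8]2ccc(C(F)(F)F)o2)[o:2]1>>O=[C:6]=[O:9].FC(F)(F)c1cc[c:8]([N:4]=[C:1]=[O:2])o1`

As drawn, from left to right, either reaction is a loss of carbon dioxide from a dioxazolone to an isocyanate (the Lossen type).

One change separates the two structures: the furan carbon on the far side of the furan oxygen from C8 bears a phenyl group in the phenyl member and a trifluoromethyl group in the trifluoromethyl member. The rest of the drawing is the same in both. Each molecule holds a five-membered dioxazolone ring. Its atoms run C1, O2, C6, O9, N4, and the ring closes from N4 back to C1. C6 carries the carbonyl oxygen outside the ring, and C1 carries the furan through C8.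

The bond changes are the same for both members. C8-N4 forms. C8-C1 breaks, N4-O9 breaks and C6-O2 breaks. C8 is then bonded to N4 in place of C1, and the dioxazolone ring is gone. C1-O2 rises to a double bond, and O9-C6 rises to a double bond.

Now the position of the changed group. C8 is a reacting atom, the furan oxygen is bonded to C8, and the carbon bearing the changed group is bonded to that oxygen. So the group stands on an atom that neither gains nor loses a bond, and that atom has no reacting atom as a neighbour.

Two products come from each reaction. C6, O9 and the carbonyl oxygen make up carbon dioxide. The other product is a furan with the isocyanate chain N4, C1, O2 on C8, and it keeps its phenyl or trifluoromethyl group in the same position.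

The barriers are given in electronic energy, in the gas phase; the energies at both levels rest on the geometries optimised at B3LYP-D3(BJ)/def2-SVP; which barrier is the lower is said only for gaps over 1.0 kcal/mol; a barrier means, for both members, the height above the reactant at its lowest located minimum.

At B3LYP-D3(BJ)/def2-SVP one finds a barrier of 39.5 kcal/mol for the phenyl member and of 40.8 kcal/mol for the trifluoromethyl member: the phenyl member has the lower barrier, by 1.3 kcal/mol.

At B3LYP-D3(BJ)/def2-TZVP the barrier is 35.6 kcal/mol for the phenyl member and 36.9 kcal/mol for the trifluoromethyl member; between the two lies a gap of 1.3 kcal/mol, the phenyl member being the lower.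

With the change of level the phenyl member's barrier moves by -3.9 kcal/mol and the trifluoromethyl member's by -3.9 kcal/mol; the gap, the trifluoromethyl member's barrier less the phenyl member's, stays at +1.3 kcal/mol: unchanged to the tenth.

Taking the counted pairs of the class together, 269 pairs of 190 reactions, a single barrier moves by a median of 4.1 kcal/mol, the gap of a pair by a median of 0.1 kcal/mol, signs left aside; eight of ten gaps stay within 0.3 kcal/mol; 63 of the pairs have a gap that is called at B3LYP-D3(BJ)/def2-SVP: at B3LYP-D3(BJ)/def2-TZVP the order is kept in 49 of these, turned round in none and too close to call in 14; this pair is one of those counted.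

As for a further pair of this class, the gap at B3LYP-D3(BJ)/def2-SVP stands for the gap at B3LYP-D3(BJ)/def2-TZVP, give or take 0.3 kcal/mol in eight cases of ten; the barriers themselves move at least twice as far: 4.1 kcal/mol in the median against 0.1 kcal/mol; how true either level is lies outside these numbers.

Worked on this pair: a move of 0.0 kcal/mol, within the allowance of 0.3 kcal/mol; and the order stands: the lower barrier is the phenyl member's at B3LYP-D3(BJ)/def2-SVP and at B3LYP-D3(BJ)/def2-TZVP.

How often such an estimate holds was counted on some computed cases of the class; for further cases it may hold less often.

With the geometries unchanged, a better level, ωB97M-V/def2-TZVP, gives barriers of 43.5 kcal/mol for the phenyl member and 43.6 kcal/mol for the trifluoromethyl member. By those values the two barriers are too close to rank.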